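`OC1C[O:5][CH2:3]1`

I begin with the ring in which the bonds change. At the saddle point the reacting atoms C3, H3a and H3b form a ring of three atoms. I keep that ring in mind and go back to the start.

The reactant is `OC1C[O:5][CH2:3]1`. It is a four-membered ring with one oxygen, O5, and a hydroxyl group on the carbon opposite O5. C3 is a methylene carbon next to O5. It carries H3a and H3b. Both hydrogens sit on the same carbon.

Now the products, `[H][H]` and `O[C@H]1C[O+:5]=[C-:3]1`. C3-H3a breaks. C3-H3b breaks. H3a-H3b forms. The two hydrogens leave as one molecule. C3 is left with two neighbours in the ring and is drawn with a negative formal charge. O5 is drawn with a positive one. O5-C3 rises to a double bond in the drawing. The four-membered ring itself stays closed, and the hydroxyl group is untouched.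

So one carbon gives up both of its hydrogens in a single step. I write the whole step down once: `OC1C[O:5][CH2:3]1>>[H][H].O[C@H]1C[O+:5]=[C-:3]1`.

What is open? How high is the barrier for this step? How much does that number move when the same geometries are handed to another functional and basis set? What does the dispersion term do to it?

I fix the convention before any energy: the level is B3LYP-D3(BJ)/def2-SVP in the gas phase and the energies are given in electronic energy, unless something else is named; a barrier is counted from the minimum at the reactant end of the path.

Now the barriers. The calculation gives that on the geometries optimised at B3LYP-D3(BJ)/def2-SVP, the saddle point's and those of the minima on both sides, the barrier in electronic energy above the minimum at the reactant end of the path in the gas phase comes to 87.1 kcal/mol at B3LYP/def2-SVP, 93.5 kcal/mol at M06-2X/def2-TZVP and 86.3 kcal/mol at B3LYP-D3(BJ)/def2-SVP.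

The reaction energies get their own turn. Where does the product end lie? At the geometry's own level the calculation gives a reaction energy of 77.5 kcal/mol in electronic energy between the minima at the two ends of the path at B3LYP-D3(BJ)/def2-SVP in the gas phase. Next the calculation gives a reaction energy of 77.3 kcal/mol in electronic energy between the minima at the two ends of the path at B3LYP/def2-SVP//B3LYP-D3(BJ)/def2-SVP in the gas phase. With the other functional it gives a reaction energy of 76.8 kcal/mol in electronic energy between the minima at the two ends of the path at M06-2X/def2-TZVP//B3LYP-D3(BJ)/def2-SVP in the gas phase.

Then the shifts of the barrier. On the dispersion term, the calculation finds that at B3LYP-D3(BJ)/def2-SVP, in electronic energy, the D3(BJ) dispersion term moves the barrier, counted from the minimum at the reactant end of the path, by 0.8 kcal/mol, which counts as about the same. For the other functional it finds that going from B3LYP-D3(BJ)/def2-SVP to M06-2X/def2-TZVP//B3LYP-D3(BJ)/def2-SVP, in electronic energy in the gas phase, raises the barrier, counted from the minimum at the reactant end of the path, by 7.2 kcal/mol.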